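Start with what the forecaster could see, and what it could not. It had the structures, the bonds that change, the level, the medium and the question, and it had no number of the calculation. You have the same view now. Here is the step as drawn: `c1ccc([N+:1](=[CH2:6])[O-:3])cc1.CN(C)[CH:9]=[CH2:4]>>CN(C)[C@@H:9]1[CH2:6][N:1](c2ccccc2)[O:3][CH2:4]1`.

The step drawn here, read from left to right, is a 1,3-dipolar cycloaddition of a nitrone to an alkene.

Partner A is `[CH2:6]=[N+:1]([O-:3])c1ccccc1`, which bears N1, O3 and C6, and partner B is `[CH2:4]=[CH:9]N(C)C`, which bears C4 and C9.

Look at the drawing before anything else. The product holds a ring of five atoms, and N1 and O3 stand side by side in it. The dimethylamino group sits on C9 and the phenyl group sits on N1. Two bonds form, C6-C9 and O3-C4, while C6-N1 and C9-C4 each drop to a single bond.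

What can you reason from that alone? The forecaster reasoned that the nitrogen of the dimethylamino group would push electron density onto the terminal carbon C4. It reasoned that C6 would be the electrophilic carbon of partner A. The best pairing should then have joined C6 to C4. The forecaster argued that the drawn pairing of C6 with C9 gave up the best match between donor and acceptor. It concluded that this would raise the barrier, and it guessed a figure for that height.

And the shape of the saddle point? The forecaster thought that C9 would stay moderately nucleophilic toward C6. It reasoned that C4 would be facing an electron-rich oxygen. Neither new bond should have a decisive head start. From this the forecaster guessed a length for C6-C9 and one for O3-C4, and it expected the saddle point to lie in the central region of the path.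

Now to the calculation. What does the saddle point look like? Its optimised structure has C6-C9 at 2.13 Å at the transition state. The forecast of 2.25 Å for C6-C9 is 0.12 Å longer than the calculated value and counts as a hit. On the other new bond, the same structure has O3-C4 at 2.10 Å. The forecast of 2.20 Å for O3-C4 is 0.10 Å longer than the calculated value and counts as a hit. For comparison, the closed ring has C6-C9 at 1.55 Å at the product end of the path and O3-C4 at 1.42 Å.

How far have the bonds come at the saddle point? You need one convention for that: by bond order is meant the Wiberg bond order in the IAO basis, by charge the IAO charge, at B3LYP-D3(BJ)/def2-SVP. The two new contacts stand at C6-C9 with a bond order of 0.42 at the transition state and O3-C4 with a bond order of 0.37. Among the bonds already present in the partners, the calculation has C6-N1 with a bond order of 1.29, C9-C4 with a bond order of 1.43 and N1-O3 with a bond order of 1.20. C6-C9 has made 43% of its change in bond order, and O3-C4 has made 38% of its change in bond order. On average the two forming bonds stand at 40% of their change in bond order. The blind forecast that the transition state would be central holds: the saddle point is central.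

Is there an intermediate on the way? The path has a single stage. Does charge pass between the partners? Partner B has given up 0.10 e of charge at the transition state, and partner A has taken up 0.10 e of charge at the transition state.

Now the energy, and here you need the terms of the account. Here the level is ωB97M-V/def2-TZVP//B3LYP-D3(BJ)/def2-SVP in the gas phase, energies are told in electronic energy and a barrier is measured from the separated molecules, save where something else is named. What does it cost to bring the partners into the shape of the saddle point? The electronic distortion energy of partner A at B3LYP-D3(BJ)/def2-SVP in the gas phase, 14.8 kcal/mol, is larger than that of partner B, 11.1 kcal/mol. How does the account close? The 14.8 kcal/mol of electronic energy to distort partner A, the 11.1 kcal/mol of electronic energy to distort partner B and the electronic interaction energy of -15.2 kcal/mol between them add up to the barrier of 10.7 kcal/mol in electronic energy above the separated molecules at B3LYP-D3(BJ)/def2-SVP in the gas phase.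

What does the whole step come to, from one side of the arrow to the other? The calculation gives a reaction energy of -31.5 kcal/mol at ωB97M-V/def2-TZVP//B3LYP-D3(BJ)/def2-SVP in the gas phase, in electronic energy, between the separate, relaxed molecules of the two sides.

That leaves the height of the barrier, taken level by level. On the geometries optimised at B3LYP-D3(BJ)/def2-SVP, the saddle point's and those of the minima on both sides, the barrier in electronic energy above the separated molecules in the gas phase comes to 10.7 kcal/mol at B3LYP-D3(BJ)/def2-SVP, 16.2 kcal/mol at B3LYP-D3(BJ)/def2-TZVP, 13.2 kcal/mol at M06-2X/6-31G(d), 18.1 kcal/mol at M06-2X/def2-TZVP and 17.0 kcal/mol at ωB97M-V/def2-TZVP. The blind forecast of 18.0 kcal/mol for the barrier in electronic energy above the separated molecules at ωB97M-V/def2-TZVP//B3LYP-D3(BJ)/def2-SVP in the gas phase lies 1.0 kcal/mol over the calculated value and counts as a hit.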